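In `C[C:7]([CH3:3])=[C:1](c1ccc(Cl)cc1)[CH:6]=[O:5]>>C[C:7](=[CH2:3])/[C:1](c1ccc(Cl)cc1)=[CH:6]\[OH:5]`, the bond H3-O5 has to be made and the bond H3-C3 has to be broken. As drawn, from left to right, this step is a [1,5] sigmatropic shift of hydrogen from a methyl group, cis to the carbonyl group, to the oxygen of an enone or enal, giving a dienol. The reactant is an aldehyde: its formyl carbon C6 carries the carbonyl oxygen O5 and one hydrogen. C6 is attached to C1, an alkene carbon that also bears a para-chlorophenyl ring. The carbon-carbon double bond of the reactant joins C1 to C7, and C7 bears two methyl groups. One of them has the labelled carbon C3, which holds H3 and two further hydrogens. C3 and O5 are the ends of the five-atom chain that runs through C7, C1 and C6, and H3 passes from one end of this chain to the other. C3-C7 rises to a double bond, and C1-C6 rises to a double bond. C7-C1 drops to a single bond, and C6-O5 drops to a single bond. In the product, O5 bears the former H3 as a hydroxyl group on C6, C3 is a terminal methylene carbon, and O5 stands cis to C7 across the new C1-C6 double bond. Counted from the reactant at its lowest located minimum: electronic energies, gas phase, geometries from B3LYP-D3(BJ)/def2-SVP throughout. This step's barrier reads 25.5 kcal/mol at B3LYP-D3(BJ)/def2-SVP and 26.6 kcal/mol at B3LYP-D3(BJ)/def2-TZVP, a move by +1.1 kcal/mol. In its class the 225 steps computed alike have a median move of +1.1 kcal/mol; eight of ten of those steps lie between +0.7 kcal/mol and +1.7 kcal/mol: this step lies inside that span. The B3LYP-D3(BJ)/def2-TZVP barrier of a next step computed alike is estimated from its B3LYP-D3(BJ)/def2-SVP barrier by adding the class's median, and 0.6 kcal/mol is the allowance: eight of ten or more of the steps counted came within the allowance. Taken as it is, this step's barrier at B3LYP-D3(BJ)/def2-SVP misses the one at B3LYP-D3(BJ)/def2-TZVP by 1.1 kcal/mol; the median puts the sum at 26.6 kcal/mol, a distance of 0.0 kcal/mol: within the allowance. This step belongs to the 225 steps counted.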